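`CO[C:8]1=[C:9](Cl)[CH2:2][S:7](=O)(=O)[CH2:4]1`

What does trading the chloro group on C9 for a trimethylsilyl group do to the barrier for loss of sulfur dioxide?

We draw the chloro member as `CO[C:8]1=[C:9](Cl)[CH2:2][S:7](=O)(=O)[CH2:4]1` and the trimethylsilyl member as `CO[C:8]1=[C:9]([Si](C)(C)C)[CH2:2][S:7](=O)(=O)[CH2:4]1`. Each drawn molecule holds a ring of five atoms. S7 is bonded to C2 and to C4. C2-S7 breaks and C4-S7 breaks, C2-C9 rises to a double bond, C8-C4 rises to a double bond, and C9-C8 drops to a single bond. The group we change sits on C9, an atom that keeps all its neighbours. C9 is bonded to C2, which holds one of the breaking bonds, and C4 is reached from C9 through C8, the carbon with the methoxy group. So the questions on the board are these. Does the barrier respond? Does the change show at C2-S7, the nearer bond, or at C4-S7 as well? And where does the step end?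

Unless something else is named, an energy here is an electronic energy at ωB97M-V/def2-TZVP on geometries from B3LYP-D3(BJ)/def2-SVP in the gas phase, and a barrier is counted from the reactant at its lowest located minimum. On the barrier itself, from the chloro member to the trimethylsilyl member the barrier in electronic energy above the reactant at its lowest located minimum at ωB97M-V/def2-TZVP//B3LYP-D3(BJ)/def2-SVP in the gas phase goes down by 1.5 kcal/mol, from 32.1 kcal/mol to 30.6 kcal/mol.

Now we look at the transition state of each member. The bond orders are of Wiberg's kind, in the IAO basis and the charges are IAO charges, at B3LYP-D3(BJ)/def2-SVP. We take C2-S7, the bond beside the changed carbon, and then C4-S7. The calculation finds that C4-S7 at the transition state of the chloro member, 2.10 Å, is shorter than C2-S7, 2.39 Å. With the other group on C9, C4-S7 at the transition state of the trimethylsilyl member, 2.10 Å, is shorter than C2-S7, 2.38 Å. Set side by side, the two members are about the same in the C2-S7 distance, the C4-S7 distance, the charge on C4 and the charge on S7, all at the transition state.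

Where does a difference appear? At C2, the carbon bonded to C9, the charge on C2 at the transition state of the trimethylsilyl member, -0.28 e, is more positive than that at the transition state of the chloro member, -0.31 e. Along the path, the transition state is central in both members.

And the end of the step? Here the reaction energy in electronic energy between the separate, relaxed molecules of the two sides at ωB97M-V/def2-TZVP//B3LYP-D3(BJ)/def2-SVP in the gas phase for the chloro member, 12.2 kcal/mol, is lower than that for the trimethylsilyl member, 17.2 kcal/mol.

For a second look at the two barriers, the barrier in electronic energy above the reactant at its lowest located minimum at B3LYP-D3(BJ)/def2-SVP in the gas phase for the chloro member, 19.2 kcal/mol, is higher than that for the trimethylsilyl member, 16.4 kcal/mol.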